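`CCC(=O)/[CH:9]=[CH:4]/[CH2:7][SiH:3](C)C>>CCC(=O)[C@@H:9]([CH:4]=[CH2:7])[SiH:3](C)C`

`CC(C)(C)/[CH:9]=[CH:4]/[CH2:7][SiH:3](C)C>>CC(C)(C)[C@H:9]([SiH:3](C)C)[CH:4]=[CH2:7]`

The two reactions shown share their class: either one, taken from left to right as drawn, is a 1,3-silyl shift of an allylsilane.

Both the propanoyl member and the tert-butyl member have the same reacting chain of four atoms, Si3, C7, C4 and C9, and the same bond changes along it. On the left-hand side of each reaction stands one open-chain molecule: an alkene with its double bond between C4 and C9, and a dimethylsilyl group, whose silicon Si3 carries a hydrogen, on the methylene carbon C7. On the right-hand side stands an isomer of it: a terminal vinyl group, made up of C4 and C7, is attached to C9, which also bears Si3 and is a stereocentre as drawn. The right-hand side has Si3-C9 as a new bond. The bond Si3-C7 is lost. C4-C9 drops to a single bond, and C7-C4 rises to a double bond. The group that is changed is the substituent on C9: a propanoyl group, joined through its carbonyl carbon, in the propanoyl member, and a tert-butyl group, joined through its quaternary carbon, in the tert-butyl member. On both sides of each reaction this group sits directly on C9, an atom whose bonds change.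

Right-hand side less left-hand side, taken between the reactant and the product, each at its lowest located minimum: that is either member's reaction energy; a difference of 1.0 kcal/mol or less is too close to call; above that, the lower reaction energy is the more negative or less positive one; the four reaction energies are computed at B3LYP-D3(BJ)/def2-SVP for the gas phase; neither kind of energy has structures of its own: structures and harmonic frequencies are those of B3LYP-D3(BJ)/def2-SVP; each free energy is that of ideal gases at 1 atm and 298.15 K. In electronic energy, 2.6 kcal/mol is computed as the reaction energy of the propanoyl member, 4.2 kcal/mol as that of the tert-butyl member; the difference comes to 1.6 kcal/mol, and the lower value belongs to the propanoyl member. In free energy the reaction energy of the propanoyl member is 3.3 kcal/mol and that of the tert-butyl member 5.8 kcal/mol, so that the propanoyl member lies 2.5 kcal/mol lower. Subtracting the propanoyl member's reaction energy from the tert-butyl member's gives the energy of a formal exchange: the tert-butyl member's reaction forwards, the propanoyl member's backwards. The step from electronic energy to free energy changes the reaction energy of the propanoyl member by +0.7 kcal/mol and that of the tert-butyl member by +1.6 kcal/mol; that takes the difference from +1.6 kcal/mol to +2.5 kcal/mol: a change of 0.9 kcal/mol. From 183 reactions of this class 241 pairs were formed and counted: the median shift of a reaction energy is 0.4 kcal/mol in size, the median change of a difference 0.4 kcal/mol; eight in ten differences change by 0.9 kcal/mol or less; of 133 pairs with a lower member in electronic energy, that member is still the lower in free energy in 111, the other one in none, and the call is too close in 22; this pair was itself counted. In the case of one more pair from this class, take the difference as it stands in electronic energy and use that value in free energy: eight pairs out of ten stay within 0.9 kcal/mol; the ranking is kept in 111 of 133 ranked pairs; in this class one reaction energy alone shifts no more than a difference changes: 0.4 kcal/mol against 0.4 kcal/mol in the median; agreement between the two settings is counted; the accuracy of the harmonic treatment is a separate matter. Held against that rule, this pair's difference changes by 0.9 kcal/mol, within the rule's 0.9 kcal/mol; in electronic energy as in free energy, the lower reaction energy belongs to the propanoyl member.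

How often such an estimate holds was counted on some computed cases of the class; for further cases it may hold less often.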